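Question: for the shift of a methyl group from oxygen to nitrogen in `[H]/N=C(\N)N(N)OC`, what barrier and what transition state did a forecast from the structures alone give, and what does the calculation give?

The forecaster could see the two drawn structures, the list of bonds that change, and the name of the method and the medium. It saw no energy, no length and no bond order. The labelled reaction is `[H]/N=C(\N)[N:6](N)[O:4][CH3:8]>>[H]/N=C(\N)[N+:6](N)([O-:4])[CH3:8]`. In the reactant the methyl carbon C8 sits on O4, and O4 is bonded to N6. In the product C8 sits on N6, which is drawn with a positive formal charge, and O4 is drawn with a negative one. Between the two pictures C8-N6 forms and C8-O4 breaks. The reacting atoms C8, N6 and O4 make a ring of three atoms at the transition state.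

The forecaster pictured the methyl carbon held by both N6 and O4 at once in this three-membered arrangement. It reasoned that a saturated carbon would overlap poorly with two neighbouring heteroatoms at the same moment, so the shift should be costly. The forecaster thought that the amino group and the amidine carbon on N6 would relieve the growing positive charge only in part. The forecaster argued that a product with opposite charges on adjacent atoms should lie above the reactant when nothing surrounds it. From this the forecaster inferred that the transition state should be late, with the carbon-oxygen bond stretched and the carbon-nitrogen bond shortened toward its final value. Both partial bonds were expected to have much the same length, and the breaking one was expected to be the shorter of the two.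

Now the geometry. At the saddle point the calculation gives C8-N6 at 1.86 Å and C8-O4 at 1.93 Å at the transition state. The forecast that the breaking bond would be the shorter of the two does not hold. For what follows, bond orders are Wiberg bond orders in the IAO basis and charges are IAO charges, at B3LYP-D3(BJ)/def2-SVP on the data set's geometries. The calculation finds C8-N6 with a bond order of 0.45 at the transition state and C8-O4 with a bond order of 0.38. On how far each has come: C8-N6 has made 48% of its change in bond order, and C8-O4 has made 64% of its change in bond order. On the two as a pair, the two forming and breaking bonds have made 56% of their change in bond order on average. The charges at the three ring atoms come out as 0.13 e on N6, -0.14 e on C8 and -0.56 e on O4.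

Next the energies. A word on convention: unless something else is named, an energy here is an electronic energy at B3LYP-D3/TZVP in the gas phase, and a barrier is counted from the reactant as the data set optimised it on its own. The energies are the RGD1 data set's own, at B3LYP-D3/TZVP; the set assigned the saddle point to this reaction with a trained classifier and reports no path followed from it at a DFT level; bond orders and charges are ours, at B3LYP-D3(BJ)/def2-SVP on the data set's geometries. For the forward step the calculation gives a 71.2 kcal/mol barrier in electronic energy at B3LYP-D3/TZVP in the gas phase (above the reactant as the data set optimised it on its own). For the two sides it gives a reaction energy of 11.6 kcal/mol in electronic energy at B3LYP-D3/TZVP in the gas phase (between the molecules of the two sides, each as the data set optimised it on its own). For the back reaction it gives a 59.6 kcal/mol reverse barrier in electronic energy at B3LYP-D3/TZVP in the gas phase (above the product as the data set optimised it on its own).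

The verdicts, item by item. On the height: the blind forecast of 52.0 kcal/mol for the barrier in electronic energy at B3LYP-D3/TZVP in the gas phase (above the reactant as the data set optimised it on its own) came out 19.2 kcal/mol too low. On the forming bond: the blind forecast of 2.05 Å for C8-N6 at the transition state came out 0.19 Å too long. On the breaking bond: the forecast of 1.95 Å for C8-O4 came out 0.02 Å too long, which counts as a hit. On the look of the saddle point: the blind forecast that the transition state would be late does not hold: the saddle point is central.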